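`[c:6]1([O-:4])c(OC)c(ccc1C/C=C/c1ccccc1)OC.C[CH2:2][Br:3]`

At the transition state of the step below, how far have the two bonds at C2 changed, and how high does that structure stand?

The step as drawn is `[c:6]1([O-:4])c(OC)c(ccc1C/C=C/c1ccccc1)OC.C[CH2:2][Br:3]>>O(C)c1ccc([c:6]([O:4][CH2:2]C)c1OC)C/C=C/c1ccccc1.[Br-:3]`. The step is a substitution of halide by an aryloxide.

Two molecules stand on the left. The substrate carries O4 as an oxygen with a formal negative charge, attached to the ring carbon C6. One ring neighbour of C6 bears a methoxy group; the other bears a three-carbon chain with a double bond and a terminal phenyl ring. A second methoxy group sits on the ring carbon adjacent to the methoxy-bearing neighbour of C6. In bromoethane, C2 is the methylene carbon, bonded to a methyl group, two hydrogens and Br3. On the right, O4 is bonded to C2, and bromide stands apart as an anion. So one bond forms, O4-C2, and one breaks, C2-Br3. The drawing shows the chain and both methoxy groups unchanged.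

The structures leave several questions open. At the saddle point, how long are O4-C2 and C2-Br3, and what bond orders do they carry? Does the bond between O4 and the ring respond, although it is drawn single on both sides? Which partner gives up electrons?

Here bond orders (Wiberg) and charges are those of GFN2-xTB. The optimised saddle point has lengths of 2.07 Å for O4-C2 and 2.46 Å for C2-Br3 at the saddle. For reference, the calculation supplies C2-Br3 measuring 1.98 Å at the reactant end of the path and O4-C2 measuring 1.46 Å at the path's product end.

Turning to the bonding, the two reacting bonds show a bond order of 0.31 for O4-C2 in the transition structure and a bond order of 0.50 for C2-Br3. The link between the ring and the oxygen shows a bond order of 1.30 for C6-O4.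

What of the electrons? The substrate has given up charge at the saddle point, and the bromoethane has taken up charge at the saddle point.

The height of this structure remains to be answered. The neural network potential OrbMol v2 provided the energies and structures. For what comes next, the zero is the isolated molecules, in gas-phase free energy (298 K and 1 atm, low modes after Grimme), if nothing else is said. The calculation gives the step a 14.7 kcal/mol barrier. The step as a whole has a reaction energy of -9.4 kcal/mol, between the separated, relaxed molecules of both sides. The barrier belongs to one starting conformer. The potential imitates ωB97M-V with def2-TZVPD.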